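`COc1ccc([C:7]2=[CH:2][C:3](=O)[C@H:4]2C#N)cc1`

Groups first, straight off the drawing. C7 carries a para-methoxyphenyl group, its ring attached directly to that alkene carbon. C4 carries a cyano group and one hydrogen, and it is the one stereocentre in the molecule. C2 carries one hydrogen and nothing else. C3 is the carbonyl carbon, with its oxygen as the only atom outside the ring frame.

The reactant, `COc1ccc([C:7]2=[CH:2][C:3](=O)[C@H:4]2C#N)cc1`, is a four-membered ring ketone with one double bond in the ring. Going round that ring, the order of atoms is C7, C2, C3, C4, and back to C7. The carbon with the cyano group therefore has the carbonyl carbon on one side and the aryl-bearing carbon on the other.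

The whole step, written out: `COc1ccc([C:7]2=[CH:2][C:3](=O)[C@H:4]2C#N)cc1>>COc1ccc(/[C:7]([CH:2]=[C:3]=O)=[CH:4]/C#N)cc1`. The ring opens where C3-C4 breaks. In the same step, C3-C2 rises to a double bond, C7-C4 rises to a double bond, and C2-C7 drops to a single bond.

What comes out, `COc1ccc(/[C:7]([CH:2]=[C:3]=O)=[CH:4]/C#N)cc1`, is an open chain ending in a ketene. C3 keeps its oxygen and now has double bonds on both sides, to C2 and to that oxygen. C2 keeps its hydrogen and links the ketene end to C7. The para-methoxyphenyl group stays on C7, which is now the branch point of the chain. The cyano group stays on C4, now an alkene carbon that still has its hydrogen. The stereocentre of the reactant is gone, and the drawn product has a defined geometry at the double bond between C7 and C4.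

This reaction's class has a card, which rests on 59 reactions of our own computing; each is, as drawn, an electrocyclic ring opening of a cyclobutenone to a vinylketene, and has a path that joins its two ends; all of them have an aryl or hetaryl group as their varied group. A barrier counts from the minimum at the reactant end of the path; all energies are electronic, at ωB97M-V/def2-TZVP//B3LYP-D3(BJ)/def2-SVP in the gas phase. The card's barriers have a median of 29.2 kcal/mol; eight of ten lie between 24.1 kcal/mol and 37.2 kcal/mol. As an estimate for a member left out, the median of the others has a mean absolute error of 4.5 kcal/mol; for 20% of the members it lies within two kcal/mol. Made without this reaction, the estimate is 29.2 kcal/mol. The barrier from the calculation itself is 23.8 kcal/mol. That lies under the lower end of the span of the card's middle eight tenths. The estimate came out 5.4 kcal/mol too high, a miss larger than the card's mean error of 4.5 kcal/mol. At the saddle point, C3-C4: between 2.11 Å and 2.17 Å in eight of ten of the card's reactions, 2.13 Å by the card's estimate, 2.17 Å in the calculation. The saddle point is late, judged by how far the bond changes have come.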